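Two cyano groups sit right on reacting carbons in this drawing: `C/[N+:7]([CH2-:8])=[CH:9]\C#N.C[C:5](C#N)=[CH2:3]>>C[N:7]1[CH2:8][C@:5](C)(C#N)[CH2:3][C@@H:9]1C#N`. As drawn, from left to right, this step is a 1,3-dipolar cycloaddition of an azomethine ylide to an alkene.

The ylide `C/[N+:7]([CH2-:8])=[CH:9]\C#N` has its reacting atoms in a chain of three, C8, N7 and C9. N7 stands in the middle and carries a methyl group and the formal positive charge. C8 is a plain methylene end with the formal negative charge on it. N7 is double-bonded to C9, and C9 holds one hydrogen and one of the cyano groups. The alkene `C[C:5](C#N)=[CH2:3]` has a methylene end as well, C3, with two hydrogens on it and no other group. Its other alkene carbon, C5, bears a methyl group and the second cyano group, and it has no hydrogen at all.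

Two bonds form between the molecules. C9-C3 forms between the cyano-bearing end of the ylide and the methylene end of the alkene. C8-C5 forms between the methylene end of the ylide and the alkene carbon that holds the methyl and cyano groups. C3-C5 drops to a single bond, and so does N7-C9. Each new bond therefore joins a methylene carbon to a carbon with a cyano group on it. The cyano and methyl groups stay attached throughout, and no bond to any of them changes.

The product `C[N:7]1[CH2:8][C@:5](C)(C#N)[CH2:3][C@@H:9]1C#N` has a new five-membered ring made of N7, C8, C5, C3 and C9, and it carries no formal charges. N7 is a neutral ring nitrogen with its methyl group. C8 and C3 are ring methylene groups. C5 has four carbon neighbours, and C9 holds its hydrogen and cyano group between N7 and C3. Both C5 and C9 are drawn with a defined configuration.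

Electronic energies in the gas phase, barriers from the complex of the two partners; both levels on geometries from B3LYP-D3(BJ)/def2-SVP. A complex of the two molecules lies 8.2 kcal/mol below them at B3LYP-D3(BJ)/def2-SVP, and the saddle point 4.5 kcal/mol below them: counted from the separated molecules the barrier would be negative, so the barriers here count from the complex. Keep basis-set superposition in mind: with a double-zeta basis, partners that sit close use each other's basis functions, so the complex and the saddle point both come out a few kcal/mol too low relative to the separated molecules. From B3LYP-D3(BJ)/def2-SVP to ωB97M-V/def2-TZVP this step's barrier goes from 3.7 kcal/mol to 4.8 kcal/mol: by +1.1 kcal/mol. Of its class 308 steps are computed alike: for them that move has a median of +1.5 kcal/mol, and eight of ten lie between +0.4 kcal/mol and +2.5 kcal/mol: this step lies inside that span. In eight of ten or more of these steps the class's median, added to the barrier at B3LYP-D3(BJ)/def2-SVP, gave the barrier at ωB97M-V/def2-TZVP to within 1.1 kcal/mol: on a next step of the class computed alike allow for that much. For this step too the sum came within the allowance: 5.2 kcal/mol, 0.4 kcal/mol from its barrier at ωB97M-V/def2-TZVP; with nothing added the two barriers lie 1.1 kcal/mol apart; this step is itself among the 308 steps counted.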